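On seeing `O=C[C@H:6]([C:8]#[CH:2])[O:5][CH:9]=[CH2:3]` next to `O=C[CH:6]=[C:8]=[CH:2][CH2:3][CH:9]=[O:5]`, the forecaster thought of a sigmatropic shift in which the electrons would travel round a ring of six atoms in one go. The drawn structures show what has to happen. O5-C6 breaks and C3-C2 forms, so the propargylic carbon leaves the oxygen and the vinyl group ends up bonded to the terminal alkyne carbon. The enol ether becomes an aldehyde at C9, and the alkyne becomes part of an allene that runs through C6, C8 and C2.

For the height of the barrier the forecaster reasoned from the aldehyde group on C6. It thought that C6 would take on some cationic and radical character as its bond to oxygen gives way, so that a withdrawing group there should push the barrier up slightly. It also reasoned that the terminal alkyne and the plain vinyl ether would let the ring close tightly. The expected barrier was therefore a little above the usual value for an unsubstituted shift of this type.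

For the geometry the forecaster pictured a nearly even process with breaking somewhat in front of forming. It argued that the carbon-oxygen bond would be the weaker one and that the oxygen should pick up carbonyl character soon. The breaking bond was expected to be clearly stretched, and the forming contact was expected to be somewhat longer than that. The transition state should then sit at the middle of the path.

Now to the calculation, geometry to begin with. The optimised saddle point, with its reacting atoms in a ring of six atoms and the aldehyde group on C6 turned s-cis to the forming C6-C8 double bond, has a single imaginary frequency of 456i cm-1. The forming contact comes out as a C3-C2 distance of 2.40 Å at the transition state, against a C3-C2 distance of 1.51 Å at the product end of the path. The blind forecast of 2.20 Å for C3-C2 at the transition state was 0.20 Å too short. For the breaking bond the starting value is an O5-C6 distance of 1.42 Å at the reactant end of the path, and at the saddle point the structure shows an O5-C6 distance of 1.86 Å at the transition state. On this second length, the forecast of 1.97 Å for O5-C6 was 0.11 Å too long, which counts as a hit.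

The energy is the next question, and a convention is needed for it: barriers are counted from the minimum at the reactant end of the path; unless something else is named they are given in electronic energy, in the gas phase, at ωB97M-V/def2-TZVP//B3LYP-D3(BJ)/def2-SVP. Several methods were tried on the same geometries, and the barrier in electronic energy above the minimum at the reactant end of the path in the gas phase, always with the saddle point and the minima on both sides as optimised at B3LYP-D3(BJ)/def2-SVP, comes to 25.9 kcal/mol at B3LYP-D3(BJ)/def2-SVP, 23.6 kcal/mol at B3LYP-D3(BJ)/6-31G(d), 32.5 kcal/mol at M06-2X/6-31G(d), 32.8 kcal/mol at ωB97X-D/def2-SVP and 31.6 kcal/mol at ωB97M-V/def2-TZVP. As for the height of the climb, the blind forecast of 30.0 kcal/mol for the barrier in electronic energy above the minimum at the reactant end of the path at ωB97M-V/def2-TZVP//B3LYP-D3(BJ)/def2-SVP in the gas phase was 1.6 kcal/mol too low, which counts as a hit. The allene aldehyde at the other end lies at a reaction energy of -25.3 kcal/mol in electronic energy between the minima at the two ends of the path at ωB97M-V/def2-TZVP//B3LYP-D3(BJ)/def2-SVP in the gas phase.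

What remains is how far the bonds have come at the top. A word on definitions: the bond orders are of Wiberg's kind, in the IAO basis and the charges are IAO charges, at B3LYP-D3(BJ)/def2-SVP. By that measure C3-C2 has made 24% of its change in bond order at the transition state, while O5-C6 has made 49% of its change in bond order. Averaged, the two forming and breaking bonds have made 36% of their change in bond order on average. Where the saddle point lies along the path: the blind forecast that the transition state would be central does not hold: the transition state is early.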